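Reacting atoms and what sits on them, straight from the drawing: `C[S:8][O:1][CH2:6][C:3]#[C:9]c1ccncc1>>C[S@@:8](=[O:1])[C:9](c1ccncc1)=[C:3]=[CH2:6]`. On the left, S8 carries a methyl group and is bonded to O1, O1 is bonded to the methylene carbon C6, C6 is attached to the alkyne carbon C3, and the other alkyne carbon, C9, bears a pyridine ring. As drawn, from left to right, this step is a [2,3]-sigmatropic rearrangement of a propargylic sulfenate to an allenyl sulfoxide. The left-hand molecule is one open chain, with sulfur and oxygen joined by a single bond and with C9 and C3 joined by a triple bond. Sulfur there has two neighbours, the methyl carbon and O1. The right-hand molecule is an allene, with C9, C3 and C6 as its three-carbon chain and C3 in the middle. C9-S8 is the new bond, and S8 now has three neighbours, the methyl carbon, O1 and C9, and is drawn as a defined stereocentre. C6-O1 is lost, and C6 is the methylene end of the allene. O1 is bonded to S8 alone, and O1-S8 rises to a double bond. C3-C6 rises to a double bond. C9-C3 drops to a double bond. At the other end of the allene, C9 bears both the pyridine ring and the sulfinyl sulfur S8. All energies are electronic energies in the gas phase; both levels are run on one set of geometries, from B3LYP-D3(BJ)/def2-SVP; a reaction energy is the difference between the reactant and the product, each at its lowest located minimum. This step's reaction energy reads 0.6 kcal/mol at M06-2X/def2-TZVP and -2.8 kcal/mol at ωB97M-V/def2-TZVP; that is a shift of -3.4 kcal/mol; the two levels give the reaction energy opposite signs. Among the 138 steps counted for this class, the shift has its median at -2.6 kcal/mol; -3.4 kcal/mol to -1.9 kcal/mol holds eight of ten; this step is among those counted and lies at the lower end of that span. As to a further step of the class, its reaction energy at M06-2X/def2-TZVP less 2.6 kcal/mol stands for the one at ωB97M-V/def2-TZVP; 0.8 kcal/mol is the margin, that span's farthest reach from its median; the margin tells how well the one level can stand in for the other in this class, not how accurate either is. For this step the rule yields 0.6 kcal/mol less 2.6 kcal/mol, that is -2.0 kcal/mol; the calculation at ωB97M-V/def2-TZVP has -2.8 kcal/mol; the two values lie 0.8 kcal/mol apart, inside the margin; if the 2.6 kcal/mol is left out, the gap comes to 3.4 kcal/mol.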